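Question: following the reaction `C[C:5]1=[CH:2][CH2:9][CH2:4][CH:7]=[C:1]1c1cccnc1.Cl[C:13]#[CH:11]>>C[c:5]1[cH:2][cH:9][cH:4][cH:7][c:1]1-c1cccnc1.Cl[CH:13]=[CH2:11]` along its path, which bonds change, where does the transition state lie, and how high is the barrier?

Two bonds have to form, H9-C11 and H4-C13, and two have to break, H9-C9 and C4-H4. On the left stands `C[C:5]1=[CH:2][CH2:9][CH2:4][CH:7]=[C:1]1c1cccnc1`, a ring with two neighbouring methylene carbons, C9 and C4, each carrying one of the hydrogens that move. C9 is joined to C2, and C4 is joined to C7. C5-C2 and C7-C1 are the two double bonds of the ring, and C1 and C5 are joined by a single bond. C5 bears the methyl group and C1 bears the pyridine ring. The partner `[CH:11]#[C:13]Cl` has a carbon-carbon triple bond, C11-C13, with chlorine on C13 and one hydrogen on C11. H9 goes to C11 and H4 goes to C13, so both hydrogens end on the same alkyne, one on each carbon. C11-C13 drops to a double bond, which gives `C=CCl`. The ring gives up both hydrogens and becomes the benzene ring of `C[c:5]1[cH:2][cH:9][cH:4][cH:7][c:1]1-c1cccnc1`, where the single bond C9-C4 gains double-bond character.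

As drawn, from left to right, this step is a transfer of two hydrogens from a cyclohexadiene to an alkyne, drawn as one step.

The setting, unless another is named: electronic energy, B3LYP-D3(BJ)/def2-SVP, the gas phase, with a barrier measured from the complex of the two partners. The bond orders are of Wiberg's kind, in the IAO basis and the charges are IAO charges.

Where does the transition state lie? The transition state comes at 44% of the stretch of the path in which the bonds change.

Take H9, between C9 and C11, and H4, between C4 and C13: in the calculation, the point at 44% of the stretch of the path in which the bonds change has an electronic energy at B3LYP-D3(BJ)/def2-SVP in the gas phase of 27.4 kcal/mol above the complex of the two partners, with 1.57 Å for H9-C11 (bond order 0.27), 1.51 Å for H4-C13 (0.29), 1.23 Å for H9-C9 (0.65), 1.24 Å for C4-H4 (0.63).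

How high is the barrier? The calculation gives a 27.4 kcal/mol barrier above the complex of the two partners, in electronic energy at B3LYP-D3(BJ)/def2-SVP in the gas phase. Beside it stands a 36.6 kcal/mol barrier above the complex of the two partners, in electronic energy at ωB97M-V/def2-TZVP//B3LYP-D3(BJ)/def2-SVP in the gas phase.

How far have the four bonds come at the saddle point? The four forming and breaking bonds have made 31% of their change in bond order at the transition state, on average: by that measure (under 40% early, over 60% late) it is early; where it lies on the way, in per cent of the stretch, is another measure.

Of the two bonds that break, which has come further at the saddle point? C4-H4 and H9-C9 are about equally far along at the transition state.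

Do the bonds change together or one after the other? Along the path C4-H4 and H9-C9 change together, and along the path H4-C13 and H9-C11 change together. Along the path the bonds change in one stage.

Then look at C11 and C13, the two carbons of the alkyne: the point at 74% of the stretch of the path in which the bonds change has an electronic energy at B3LYP-D3(BJ)/def2-SVP in the gas phase of 13.8 kcal/mol below the complex of the two partners, with 1.10 Å for H9-C11 (bond order 0.84), 1.09 Å for H4-C13 (0.82), 1.73 Å for H9-C9 (0.09), 1.66 Å for C4-H4 (0.11).

The point at 74% of that stretch is not the path's end: its energy stands 49.3 kcal/mol above the minimum at the product end of the path. The step has a reaction energy that comes to -63.1 kcal/mol between the minima at the two ends of the path, in electronic energy at B3LYP-D3(BJ)/def2-SVP in the gas phase.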